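The forecaster could see the two drawn molecules, the list of bonds that change, and the level and medium of the calculation; it could see no energy, no distance and no bond order. The reaction is `FC(F)(F)[C:7]#[N+:9][O-:3].CO/[CH:6]=[CH:1]/C#N>>CO[C@@H:6]1[C:7](C(F)(F)F)=[N:9][O:3][C@H:1]1C#N`. In the naming used from here on, partner A is `[O-:3][N+:9]#[C:7]C(F)(F)F`, which bears O3, C7 and N9, and partner B is `CO/[CH:6]=[CH:1]/C#N`, which bears C1 and C6. Read off the drawings, C7 carries the trifluoromethyl group and is joined through N9 to O3, which bears the formal negative charge. In the alkene, C6 carries the methoxy group and C1 the cyano group. The new bonds are C7-C6 and O3-C1, so a ring closes in the product, a ring of five atoms made of C6, C7, N9, O3 and C1.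

The forecaster reasoned that the trifluoromethyl group would pull electron density out of the dipole and make its carbon end the more electrophilic terminus. It mistook the methoxy-bearing carbon for the nucleophilic end of the alkene, which is in fact the cyano-bearing carbon. From this pairing the carbon-carbon contact was expected to be the tighter of the two at the saddle point, and the carbon-oxygen contact was expected to stay longer. The forecaster thought that both distances would still be long and the partners little distorted, so the saddle point should lie early on the path. A strongly exothermic ring closure was expected to push it the same way. For the barrier, the forecaster argued that the supposed orbital match of the two partners should keep the cost of distortion and approach low, while the double substitution of the alkene was expected to add something back.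

The geometry comes before the energies. The optimised saddle point has C7-C6 measuring 2.06 Å at the transition state, against C7-C6 measuring 1.52 Å at the product end of the path. The blind forecast of 2.15 Å for C7-C6 at the transition state came out 0.09 Å too long, which counts as a hit. The second contact appears with O3-C1 measuring 2.39 Å, and the ring ends with O3-C1 measuring 1.45 Å at the product end of the path. On this distance, the blind forecast of 2.45 Å for O3-C1 at the transition state came out 0.06 Å too long, which counts as a hit.

How far the bonding has come is a question for bond orders, and by bond order is meant the Wiberg bond order in the IAO basis, by charge the IAO charge, at B3LYP-D3(BJ)/def2-SVP. In these terms C7-C6 has made 39% of its change in bond order at the transition state, and O3-C1 has made 23% of its change in bond order. In the calculation, the two forming bonds have made 31% of their change in bond order on average. Concerning the place of the saddle point on the path, the blind forecast that the transition state would be early holds: the saddle point is early.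

The height of the barrier remains. For the energies, the level is ωB97M-V/def2-TZVP//B3LYP-D3(BJ)/def2-SVP in the gas phase and the energies are given in electronic energy, unless something else is named; a barrier is counted from the separated molecules. The ring closure comes with a reaction energy in electronic energy between the separate, relaxed molecules of the two sides at ωB97M-V/def2-TZVP//B3LYP-D3(BJ)/def2-SVP in the gas phase that comes to -40.8 kcal/mol. The climb to the saddle point depends on the functional and the basis set: keeping the structures of the saddle point and of the minima on both sides as B3LYP-D3(BJ)/def2-SVP gave them, the barrier in electronic energy above the separated molecules in the gas phase is 12.3 kcal/mol at B3LYP-D3(BJ)/def2-SVP, 16.0 kcal/mol at B3LYP-D3(BJ)/def2-TZVP, 21.1 kcal/mol at M06-2X/def2-TZVP, 15.7 kcal/mol at PBE0-D3(BJ)/def2-TZVP and 18.2 kcal/mol at ωB97M-V/def2-TZVP. For the height itself, the blind forecast of 11.0 kcal/mol for the barrier in electronic energy above the separated molecules at ωB97M-V/def2-TZVP//B3LYP-D3(BJ)/def2-SVP in the gas phase came out 7.2 kcal/mol too low.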